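Note to self: start from the drawing, every time. The step is `C=C[C:7]#[N+:9][O-:3].COC[C:8]#[CH:4]>>C=C[c:7]1[n:9][o:3][cH:4][c:8]1COC`. On the left, C7 carries a vinyl group and is triple-bonded to N9, which carries the formal positive charge, and N9 holds O3, which carries the formal negative charge. The partner has its triple bond between C8 and C4: C8 bears the methoxymethyl group, and C4 is the terminal carbon with one hydrogen. The vinyl double bond keeps its place on both sides of the arrow.

As drawn, from left to right, this step is a 1,3-dipolar cycloaddition of a nitrile oxide to an alkyne.

Two bonds form: C7-C8 and O3-C4. The product is a five-membered ring of C7, N9, O3, C4 and C8, with the vinyl group on C7 and the methoxymethyl group on C8, so these two groups end up on neighbouring ring atoms. At the saddle point, the reacting atoms form a ring of five atoms.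

The saddle point and the minima on both sides were optimised at B3LYP-D3(BJ)/def2-SVP in gas phase. Every other level in these notes is a single point on those geometries. That leaves the questions to keep open. How high is this saddle point at the level of the geometry? In which direction, and by how much, does the barrier shift at each of the other levels?

Convention for these notes: unless the sentence names something else, read every energy as electronic energy at B3LYP-D3(BJ)/def2-SVP in the gas phase and every barrier as measured from the separated molecules.

Shifts go down first, before any barrier. Start with the level that keeps the basis set and swaps the functional: going from B3LYP-D3(BJ)/def2-SVP to PBE0-D3(BJ)/def2-SVP//B3LYP-D3(BJ)/def2-SVP, in electronic energy in the gas phase, moves the barrier, counted from the separated molecules, by 0.3 kcal/mol: the two values count as about the same. The next level changes functional and basis set at once: going from B3LYP-D3(BJ)/def2-SVP to ωB97M-V/def2-TZVP//B3LYP-D3(BJ)/def2-SVP, in electronic energy in the gas phase, raises the barrier, counted from the separated molecules, by 5.2 kcal/mol. The remaining level also has its own functional and its own basis set: going from B3LYP-D3(BJ)/def2-SVP to ωB97X-D/6-311+G(d,p)//B3LYP-D3(BJ)/def2-SVP, in electronic energy in the gas phase, raises the barrier, counted from the separated molecules, by 6.0 kcal/mol.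

Now the barriers themselves, with the geometry's own level in front and the others in the same order. Level after level on the same structures (the saddle point and the minima on both sides, from B3LYP-D3(BJ)/def2-SVP), the barrier in electronic energy above the separated molecules in the gas phase reads 9.0 kcal/mol at B3LYP-D3(BJ)/def2-SVP, 9.3 kcal/mol at PBE0-D3(BJ)/def2-SVP, 14.2 kcal/mol at ωB97M-V/def2-TZVP and 15.0 kcal/mol at ωB97X-D/6-311+G(d,p).

The other end of the step still needs writing down, from the separate reactants to the separate product, level by level in that order. The step as a whole comes to a reaction energy of -82.5 kcal/mol in electronic energy between the separate, relaxed molecules of the two sides at B3LYP-D3(BJ)/def2-SVP in the gas phase. Next stands a reaction energy of -90.1 kcal/mol in electronic energy between the separate, relaxed molecules of the two sides at PBE0-D3(BJ)/def2-SVP//B3LYP-D3(BJ)/def2-SVP in the gas phase. Then comes a reaction energy of -84.9 kcal/mol in electronic energy between the separate, relaxed molecules of the two sides at ωB97M-V/def2-TZVP//B3LYP-D3(BJ)/def2-SVP in the gas phase. The list closes with a reaction energy of -82.7 kcal/mol in electronic energy between the separate, relaxed molecules of the two sides at ωB97X-D/6-311+G(d,p)//B3LYP-D3(BJ)/def2-SVP in the gas phase.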